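I start at the reactant end of the path, where every bond still stands as drawn. The step in front of me is `CC(=O)[N-:7]/[N+:8](C)=[N:4]/C.C1CC1[C:6]#[CH:3]>>CC(=O)[N:7]1[N:8](C)[N:4](C)[C:6](C2CC2)=[CH:3]1`. The step drawn here, read from left to right, is a 1,3-dipolar cycloaddition of an azimine to an alkyne.

I read the left side. In `C/[N:4]=[N+:8](\C)[N-:7]C(C)=O` I count a chain of three nitrogens. N7 carries the acetyl group and the formal negative charge. N8, in the middle, carries a methyl group and the formal positive charge. N4 carries the other methyl group and is drawn double to N8. In `[CH:3]#[C:6]C1CC1` C6 carries the cyclopropyl ring and is drawn triple to C3. C3 is the terminal carbon, with its one hydrogen.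

Now the right side. The product is `CC(=O)[N:7]1[CH:3]=[C:6](C2CC2)[N:4](C)[N:8]1C`, and it holds a five-membered ring. The ring runs N7, N8, N4, C6, C3 and back to N7. Two bonds form: N4-C6 and N7-C3. So N4 ends up on the carbon with the cyclopropyl ring, and N7 ends up on the terminal carbon. N4-N8 is drawn single on this side, and C6-C3 is drawn double. No bond breaks as drawn. The acetyl group stays on N7, and each methyl group stays on its nitrogen. C3 keeps its hydrogen. The three-membered ring stands on both sides of the arrow. The right side carries no formal charge.

The drawing ends here. For energies and bond orders I turn to the calculation. Barriers are counted from the complex of the two partners; unless something else is named they are given in electronic energy, in the gas phase, at B3LYP-D3(BJ)/def2-SVP. Also, bond orders are Wiberg bond orders in the IAO basis and charges are IAO charges.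

I walk the path now. The atoms to watch are N4 and C6 on one side, N7 and C3 on the other. In the calculation, at 25% of the stretch of the path in which the bonds change the electronic energy at B3LYP-D3(BJ)/def2-SVP in the gas phase is 15.1 kcal/mol above the complex of the two partners, with N4-C6 at 2.46 Å (bond order 0.13), N7-C3 at 2.31 Å (0.15).

Where does the transition state lie? The transition state lies at 44% of the stretch of the path in which the bonds change.

How high does it stand? The calculation finds a barrier in electronic energy above the complex of the two partners at B3LYP-D3(BJ)/def2-SVP in the gas phase that comes to 18.0 kcal/mol. Beside it stands a barrier in electronic energy above the complex of the two partners at ωB97M-V/def2-TZVP//B3LYP-D3(BJ)/def2-SVP in the gas phase that comes to 22.9 kcal/mol.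

By bond order, how far have the two forming bonds come there? The two forming bonds have made 30% of their change in bond order at the transition state, on average: by that measure (under 40% early, over 60% late) it is early; where it lies on the way, in per cent of the stretch, is another measure. The path runs in one stage.

I return to N4-C6 and N7-C3. Along the computed path, at 97% of the stretch of the path in which the bonds change the electronic energy at B3LYP-D3(BJ)/def2-SVP in the gas phase is 29.9 kcal/mol below the complex of the two partners, with N4-C6 at 1.55 Å (bond order 0.98), N7-C3 at 1.50 Å (1.00). At 97% of that stretch the path is not yet at its end: the energy there lies 18.0 kcal/mol above the minimum at the product end of the path. The computed path carries a -47.9 kcal/mol reaction energy in electronic energy between the minima at the two ends of the path at B3LYP-D3(BJ)/def2-SVP in the gas phase.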